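`n1c2c3c4cccc(c4sc3c(N3CCCCC3)[n:4][n:1]2[c:6]([n:2]1)-[c:3]1[cH:8]ccc[c:5]1[O:7]C)Br`

A benzene ring and a triazole ring meet at the single bond C3-C6, and the rest of the molecule is built onto the triazole side: `n1c2c3c4cccc(c4sc3c(N3CCCCC3)[n:4][n:1]2[c:6]([n:2]1)-[c:3]1[cH:8]ccc[c:5]1[O:7]C)Br`. The triazole heads a fused array. Its edge through N1 is shared with a diazine ring, in which N1-N4 is the nitrogen-nitrogen bond. That diazine ring shares its far edge with a thiophene, and the thiophene shares its own far edge with a benzene ring, which carries bromine on the carbon beside the one bonded to sulfur. A piperidine ring is attached through its nitrogen to the diazine carbon beside N4. Both energies and geometries are those of OrbMol v2, a neural network potential. The fused array and the benzene ring are the two bodies on the axis C3-C6. What happens here is a turn about the bond that joins two aromatic rings, through the flat form. Of the four atoms beside the axis, C5 bears a methoxy group, C8 bears a hydrogen, N1 belongs to a fused ring and N2 is bare.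

The drawing fixes the bonds and leaves the shape open. How far apart do the ring planes sit at rest, and do they reach a common plane at the top of the path? Which flanking atoms pass each other on the way? How near does the methoxy oxygen come to the triazole, and the hydrogen on C8 to the diazine ring? Do the axis bond and the angle at C3 respond? What does the passage cost, and do the two minima differ in energy?

The path supplies the pairs. Going through the plane brings C5 past N2 and C8 past N1. The angle between the two ring planes reads 0° in the transition structure, against about 55° in the first minimum and about 55° in the second minimum. At the saddle point the dihedral angle C5-C3-C6-N1 comes to 180°. The axis can be read at the same points. C3-C6 is 1.47 Å at all three points, and the angle C5-C3-C6 stays at 121° throughout. O7 is the methoxy oxygen, bonded directly to C5. At the saddle point, where C5 meets N2, O7···N2 is down to 2.63 Å. H8 sits on C8, and N4 is bonded to N1 within the diazine ring. Where C8 passes N1, H8···N4 closes to 2.15 Å in the transition state. These pairs lie on opposite edges of the axis. The potential aims to copy ωB97M-V with def2-TZVPD. The energies belong to the same stationary points. Gas-phase electronic energy is meant, counted from the first minimum. The route carries a barrier of 3.0 kcal/mol. The path was traced from one starting conformer. Both minima hold the same atoms in the same bonds. The end minus the start is 0.0 kcal/mol, too little to call one the lower. A second route about the same axis exists in the drawing. The passage with C5 facing N1 was not computed.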